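What is the barrier for this ketone losing carbon monoxide, and what exactly does that one number count?

Start with the drawing, `[O:6]=[C:9]1[C@H:2]2CC[C@@H:5]1[CH:7]=[C:3]2C(=O)C(F)(F)F`. The carbonyl carbon C9 carries O6 and forms a one-carbon bridge between C2 and C5. C3 is bonded to C2, bears the trifluoroacetyl group and has a double bond to C7, and C7 is bonded to C5. In the step, C5-C9 breaks and C2-C9 breaks. C9 leaves with O6 as `[C-]#[O+]`. In what remains, C5-C7 rises to a double bond, C3-C2 rises to a double bond and C7-C3 drops to a single bond. The second product, `O=C(C1=CCCC=C1)C(F)(F)F`, keeps the six-membered ring and its trifluoroacetyl group.

From these structures one would expect an easy step. The forecaster reasoned that the electrons of the two breaking bonds and the pi bond would reorganize in a single cyclic array. It expected the compressed angles at C9 and at the bridgeheads to be released. The trifluoroacetyl group would conjugate with the developing diene and stabilize the transition state somewhat. The forecaster concluded that the barrier should be low. The strong triple bond of carbon monoxide and the conjugated diene should make the reaction strongly exothermic.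

Now we need the terms of the count. Barriers are counted from the reactant at its lowest located minimum; unless something else is named they are given in electronic energy, in the gas phase, at ωB97M-V/def2-TZVP//B3LYP-D3(BJ)/def2-SVP. For this saddle point the calculation gives a 36.0 kcal/mol barrier in electronic energy above the reactant at its lowest located minimum at ωB97M-V/def2-TZVP//B3LYP-D3(BJ)/def2-SVP in the gas phase. The blind forecast of 19.0 kcal/mol for the barrier in electronic energy above the reactant at its lowest located minimum at ωB97M-V/def2-TZVP//B3LYP-D3(BJ)/def2-SVP in the gas phase was 17.0 kcal/mol too low.

For the far end of the step, the calculation has a reaction energy of 6.8 kcal/mol in electronic energy between the separate, relaxed molecules of the two sides at ωB97M-V/def2-TZVP//B3LYP-D3(BJ)/def2-SVP in the gas phase. On that quantity, the blind forecast of -22.0 kcal/mol for the reaction energy in electronic energy between the separate, relaxed molecules of the two sides at ωB97M-V/def2-TZVP//B3LYP-D3(BJ)/def2-SVP in the gas phase was 28.8 kcal/mol too low.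

Next, the starting point of the count. The minimum at the reactant end of the path is a zero of its own, and from there the computed figure is a 36.0 kcal/mol barrier in electronic energy above the minimum at the reactant end of the path at ωB97M-V/def2-TZVP//B3LYP-D3(BJ)/def2-SVP in the gas phase.

Now keep the geometries and change the level. On the geometries optimised at B3LYP-D3(BJ)/def2-SVP, the saddle point's and those of the minima on both sides, the barrier in electronic energy above the reactant at its lowest located minimum in the gas phase comes to 31.9 kcal/mol at B3LYP-D3(BJ)/def2-SVP, 30.9 kcal/mol at B3LYP-D3(BJ)/6-31G(d), 29.2 kcal/mol at B3LYP-D3(BJ)/def2-TZVP and 36.0 kcal/mol at ωB97M-V/def2-TZVP. As a single shift against the geometry's own level, in electronic energy in the gas phase, the change from B3LYP-D3(BJ)/def2-SVP to B3LYP-D3(BJ)/def2-TZVP//B3LYP-D3(BJ)/def2-SVP lowers the barrier, counted from the reactant at its lowest located minimum, by 2.7 kcal/mol.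

Last comes the surrounding medium, with two continuum models for each of two solvents. Beginning with one solvent, going from the gas phase to a conductor-like polarizable continuum model of toluene at B3LYP-D3(BJ)/def2-SVP, in electronic energy, moves the barrier, counted from the reactant at its lowest located minimum, by 0.7 kcal/mol, which counts as about the same. In that same solvent, going from the gas phase to the SMD (solvation model based on density) continuum model of toluene at B3LYP-D3(BJ)/def2-SVP, in electronic energy, raises the barrier, counted from the reactant at its lowest located minimum, by 1.6 kcal/mol. For the second solvent, going from the gas phase to a conductor-like polarizable continuum model of acetonitrile at B3LYP-D3(BJ)/def2-SVP, in electronic energy, raises the barrier, counted from the reactant at its lowest located minimum, by 1.2 kcal/mol. And with its other model, going from the gas phase to the SMD (solvation model based on density) continuum model of acetonitrile at B3LYP-D3(BJ)/def2-SVP, in electronic energy, raises the barrier, counted from the reactant at its lowest located minimum, by 2.2 kcal/mol.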